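In `O=[C:4]([N:3]=[N+:8]=[N-:7])[C:6]1(c2ccccc2)CC1` the carbonyl carbon C4 carries the oxygen, the azide chain through N3, and C6. A phenyl group stands on C6. The drawn molecule also holds a three-membered carbon ring, and that same carbon is one of its members. The step as drawn is `O=[C:4]([N:3]=[N+:8]=[N-:7])[C:6]1(c2ccccc2)CC1>>[N:7]#[N:8].O=[C:4]=[N:3][C:6]1(c2ccccc2)CC1`. The step drawn here, read from left to right, is a Curtius rearrangement. Reading the two sides against each other, C6-C4 breaks, N3-N8 breaks and C6-N3 forms, while C4-N3 rises to a double bond and N7-N8 to a triple bond. The carbon bearing the phenyl group thus moves from C4 to N3 in the same step in which N7 and N8 leave as a molecule of nitrogen.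

The saddle point and the minima on both sides were optimised at B3LYP-D3(BJ)/def2-SVP, and every other level treated here is a single point on those structures. How high is the barrier of this step, what is its reaction energy, and how far do these numbers differ from level to level? The level is B3LYP-D3(BJ)/def2-SVP in the gas phase and the energies are given in electronic energy, unless something else is named; a barrier is counted from the reactant at its lowest located minimum. At the level of the optimisation, the calculation finds a barrier in electronic energy above the reactant at its lowest located minimum at B3LYP-D3(BJ)/def2-SVP in the gas phase that comes to 38.3 kcal/mol. The two sides are separated by a -41.0 kcal/mol reaction energy in electronic energy between the separate, relaxed molecules of the two sides at B3LYP-D3(BJ)/def2-SVP in the gas phase.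

The next level retains the functional and exchanges the basis set. Its single point yields a barrier in electronic energy above the reactant at its lowest located minimum at B3LYP-D3(BJ)/6-31G(d)//B3LYP-D3(BJ)/def2-SVP in the gas phase that comes to 33.6 kcal/mol. Set against B3LYP-D3(BJ)/def2-SVP, B3LYP-D3(BJ)/6-31G(d)//B3LYP-D3(BJ)/def2-SVP lowers the barrier, counted from the reactant at its lowest located minimum, by 4.7 kcal/mol, both in electronic energy in the gas phase. For the step as a whole, the same single points give a -41.5 kcal/mol reaction energy in electronic energy between the separate, relaxed molecules of the two sides at B3LYP-D3(BJ)/6-31G(d)//B3LYP-D3(BJ)/def2-SVP in the gas phase.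

Now the basis set stays and the functional is exchanged, with M06-2X/6-31G(d) as the level in question. Its barrier is a barrier in electronic energy above the reactant at its lowest located minimum at M06-2X/6-31G(d)//B3LYP-D3(BJ)/def2-SVP in the gas phase that comes to 35.4 kcal/mol. Set against B3LYP-D3(BJ)/def2-SVP, M06-2X/6-31G(d)//B3LYP-D3(BJ)/def2-SVP lowers the barrier, counted from the reactant at its lowest located minimum, by 2.9 kcal/mol, both in electronic energy in the gas phase. The two sides now stand apart by a -46.1 kcal/mol reaction energy in electronic energy between the separate, relaxed molecules of the two sides at M06-2X/6-31G(d)//B3LYP-D3(BJ)/def2-SVP in the gas phase.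

One level remains, and it returns to the basis set of the optimisation under a third functional. The computed barrier there is a barrier in electronic energy above the reactant at its lowest located minimum at PBE0-D3(BJ)/def2-SVP//B3LYP-D3(BJ)/def2-SVP in the gas phase that comes to 43.4 kcal/mol. Set against B3LYP-D3(BJ)/def2-SVP, PBE0-D3(BJ)/def2-SVP//B3LYP-D3(BJ)/def2-SVP raises the barrier, counted from the reactant at its lowest located minimum, by 5.1 kcal/mol, both in electronic energy in the gas phase. The last figure for the step is a -36.6 kcal/mol reaction energy in electronic energy between the separate, relaxed molecules of the two sides at PBE0-D3(BJ)/def2-SVP//B3LYP-D3(BJ)/def2-SVP in the gas phase.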